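First thought on seeing `C=[CH:8][C:5](=[O:4])[NH:2]C>>[O+:4]#[C-:5].C=[CH:8][NH:2]C`: carbon monoxide is being pulled out of an amide. C5 carries O4 as its carbonyl oxygen and has two other neighbours, the vinyl carbon C8 and the nitrogen N2. Both of those bonds break, C5-C8 and N2-C5, and N2-C8 forms. The vinyl group ends up on nitrogen, which keeps its methyl group, and C5 leaves with O4.

The forecaster pictured a single event with a three-membered ring of C5, C8 and N2 at the transition state. It reasoned that the vinyl group would walk from carbon to nitrogen while C5 pulled away. The forecaster argued that two strong sigma bonds to C5 would have to stretch together. It also thought that the amide would give up the sharing between the nitrogen lone pair and the carbonyl. The new N2-C8 bond was thought to form only at a late stage because a three-centre arrangement gives poor overlap. The vinyl group might help somewhat, since its pi system could reach the emptying orbital on C5. To the forecaster these costs outweighed that help. The forecaster judged the products to lie above the amide in energy, and it concluded that the transition state should be late. The breaking bonds should be much elongated there. N2-C5 should stretch less than C5-C8 because it would keep partial double-bond character longest. The forecaster concluded with a figure for the barrier and a length for each breaking bond.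

Now to the calculation. Barriers are counted from the minimum at the reactant end of the path; unless something else is named they are given in electronic energy, in the gas phase, at ωB97M-V/def2-TZVP//B3LYP-D3(BJ)/def2-SVP. The climb comes out as a 98.3 kcal/mol barrier in electronic energy above the minimum at the reactant end of the path at ωB97M-V/def2-TZVP//B3LYP-D3(BJ)/def2-SVP in the gas phase. The blind forecast of 74.0 kcal/mol for the barrier in electronic energy above the minimum at the reactant end of the path at ωB97M-V/def2-TZVP//B3LYP-D3(BJ)/def2-SVP in the gas phase lies 24.3 kcal/mol under the calculated value. For the step as a whole the calculation has a reaction energy of 18.7 kcal/mol in electronic energy between the minima at the two ends of the path at ωB97M-V/def2-TZVP//B3LYP-D3(BJ)/def2-SVP in the gas phase. The path runs in one stage.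

Turn to the carbon-carbon bond that has to go. The path starts out with a C5-C8 distance of 1.50 Å at the reactant end of the path, and the saddle point has a C5-C8 distance of 1.67 Å at the transition state. The forecast of 2.00 Å for C5-C8 is 0.33 Å longer than the calculated value.

The amide bond comes next. The starting structure shows an N2-C5 distance of 1.37 Å at the reactant end of the path, and the optimised saddle point shows an N2-C5 distance of 1.62 Å at the transition state. The forecast of 1.78 Å for N2-C5 is 0.16 Å longer than the calculated value. The guess that N2-C5 would stretch less than C5-C8 does not hold: it lengthens more, though it stays the shorter of the two.

The third bond is the one that forms on nitrogen. The saddle point holds an N2-C8 distance of 1.65 Å, set against an N2-C8 distance of 1.38 Å at the product end of the path.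

By bond order is meant the Wiberg bond order in the IAO basis, by charge the IAO charge, at B3LYP-D3(BJ)/def2-SVP. The saddle point carries N2-C8 with a bond order of 0.67 at the transition state, C5-C8 with a bond order of 0.69 and N2-C5 with a bond order of 0.75. The bond to oxygen stands at C5-O4 with a bond order of 1.91. Charge on the carbonyl carbon runs from a charge of 0.41 e on C5 at the reactant end of the path to a charge of 0.23 e on C5 at the transition state.

How far has each bond come? N2-C8 has made 58% of its change in bond order, and C5-C8 has made 31% of its change in bond order. N2-C5 has made 38% of its change in bond order. At the transition state, C5-C8 is less advanced than N2-C8. The new bond is ahead of both breaking bonds, so it forms earlier than the forecaster expected. On average the three forming and breaking bonds stand at 43% of their change in bond order at the transition state, with a synchronicity of 0.82 at the transition state.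

Last comes the position of the transition state along the path. The blind forecast that the transition state would be late does not hold: this is a central transition state.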